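Look at what stands at the reacting atoms of the two molecules as drawn: `c1coc(-c2cc[n:2]cc2)c1.C[C:3](=[O:9])[O:8][OH:1]>>c1coc(-c2cc[n+:2]([O-:1])cc2)c1.C[C:3]([OH:9])=[O:8]`. As drawn, from left to right, this step is an oxidation of a pyridine at nitrogen to its N-oxide by a peracid. What sits around the nitrogen? N2 stands in a six-membered ring, flanked by two ring carbons that each carry one hydrogen, and it bears no hydrogen and no substituent of its own. Across the ring from N2, the ring carbon carries a furan ring, joined through the furan carbon that neighbours the furan oxygen. And the other molecule? Its reacting end is the chain C3, O8, O1. C3 carries a methyl group, a double bond to O9 and a single bond to O8; O8 is bonded to O1, and O1 has H1 as its only other partner. Which bonds must change? Two bonds break, both at O1: O1-O8 and O1-H1. Two bonds form: N2-O1 joins that oxygen to the ring nitrogen, and H1-O9 gives the hydrogen to the carbonyl oxygen of the peracid. In the same step, C3-O9 drops to a single bond and O8-C3 rises to a double bond. What is new in the products? N2 carries a formal plus charge and O1, bonded to it, a formal minus charge, and the peracid has become a carboxylic acid, with C3 bearing a doubly bonded O8 and a hydroxyl O9. The two barriers are taken from the separated molecules; one level serves throughout, B3LYP-D3(BJ)/def2-SVP, for geometries and harmonic frequencies too; free energies are for ideal gases at 1 atm each, 298.15 K; in this class two molecules meet at the saddle point. From electronic to Gibbs free energy a barrier adds three changes: zero-point energy, thermal enthalpy, and entropy times minus the temperature. For this step the calculation gives 11.7 kcal/mol in electronic energy and 21.4 kcal/mol in free energy: its correction is +9.7 kcal/mol. Two molecules become one unit at the saddle point, so free motion turns into vibration: the entropy term alone comes to +9.8 kcal/mol. The class is counted over 58 steps: their median correction is +10.2 kcal/mol, and four in five of them fall between +9.7 kcal/mol and +12.4 kcal/mol; the step told here lies at the lower end of that range. The class's lesson for a further step: electronic barrier plus 10.2 kcal/mol for the barrier in free energy; a margin of 2.2 kcal/mol covered at least four in five counted steps. Applied here the rule yields 21.9 kcal/mol, the calculation 21.4 kcal/mol; that leaves 0.5 kcal/mol, which is inside the margin.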